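In the reaction `[N-:4]=[N+:3]=[O:6].CCOC(=O)C[C:2]#[CH:1]>>CCOC(=O)C[c:2]1[o:6][n:3][n:4][cH:1]1`, which bonds change, and by how much do two calculations of the barrier differ? C1 of the alkyne bears a hydrogen, and C2 bears a methylene group that joins it to the carbonyl carbon of the ethyl ester group. In nitrous oxide the two end atoms are N4, which carries the formal negative charge, and O6; the central atom N3 carries the formal positive charge. As drawn, from left to right, this step is a 1,3-dipolar cycloaddition of nitrous oxide to an alkyne. Two bonds form, O6-C2 and N4-C1, so the oxygen end of nitrous oxide joins the substituted alkyne carbon and the nitrogen end joins the terminal one. At the saddle point the reacting atoms form a ring of five atoms. O6-N3 drops to a single bond. C2-C1 is a triple bond in the alkyne and a double bond in the product. The product `CCOC(=O)C[c:2]1[cH:1][n:4][n:3][o:6]1` has a new five-membered ring of one oxygen, two nitrogens and two carbons: C2 now bears O6 and the methylene group, C1 bears N4 and its hydrogen, and neither nitrogen carries a formal charge.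

Barriers from the separated molecules, in electronic energy, in the gas phase, on geometries optimised at B3LYP-D3(BJ)/def2-SVP. From M06-2X/def2-TZVP to ωB97M-V/def2-TZVP this step's barrier goes from 31.3 kcal/mol to 28.0 kcal/mol: by -3.3 kcal/mol. Computed alike, 119 steps of its class show a median move of -3.2 kcal/mol; eight of ten moves range from -3.5 kcal/mol to -3.0 kcal/mol: this step lies inside that span. On a next step computed alike the M06-2X/def2-TZVP barrier and the class's median together estimate the barrier that ωB97M-V/def2-TZVP would give, allowance 0.3 kcal/mol: the sum lay that near in eight of ten or more of the steps counted. If nothing is added, this step's barrier at M06-2X/def2-TZVP is 3.3 kcal/mol off the one at ωB97M-V/def2-TZVP; the median puts the sum at 28.1 kcal/mol, a distance of 0.1 kcal/mol: within the allowance. This step belongs to the 119 steps counted.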